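Here is today's case, so read it with me from left to right: `FC(F)(F)[C:9]([O:6][CH2:7][C:4](Oc1ccccc1)=[CH2:3])=[NH:5]>>FC(F)(F)[C:9](=[O:6])[NH:5][CH2:3][C:4](Oc1ccccc1)=[CH2:7]`.

What would you look at in those structures? The forecaster reasoned that the trifluoromethyl group on C9 mattered at once and judged that it would polarize the carbon-oxygen bond that has to go. It reasoned that this group would also draw electron density away from N5.

As drawn, from left to right, this step is a [3,3]-sigmatropic rearrangement of an allylic imidate to an amide (the Overman type).

Now follow the atoms N5, C9, O6, C7, C4 and C3 around the drawing. O6-C7 breaks and N5-C3 forms. C9-O6 rises to a double bond and N5-C9 drops to a single bond. C7-C4 rises to a double bond and C4-C3 drops to a single bond. The phenoxy group stands on C4.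

What should that phenoxy group do? The forecaster expected it to stabilize positive charge developing on C3 and C4, but that premise is mistaken: an allyl cation carries its charge on the end carbons, here C3 and C7, not on the middle carbon C4. On that premise, the forecaster pictured an allyl fragment with cation-like character and a lone pair of the phenoxy oxygen helping it, though a donor on the middle carbon probably gives little such help. The forecaster argued that both groups should therefore lower the barrier relative to an unsubstituted allylic imidate. It expected both changing bonds to be long at the transition state and assumed that N5-C3 would be the longer of the two. The forecaster reasoned that the new amide carbonyl would make the step exothermic and concluded that the transition state would be central.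

Now turn to the calculation. The optimised saddle point is a chair and carries a single imaginary frequency of 420i cm-1.

Begin with the bond that breaks. The reactant starts with an O6-C7 distance of 1.43 Å at the reactant end of the path, and the next structure to inspect has an O6-C7 distance of 2.03 Å at the transition state. The forecast of 2.25 Å for O6-C7 is 0.22 Å longer than the calculated value.

And the bond that forms? The optimised structure has an N5-C3 distance of 2.21 Å. On that distance, the forecast of 2.45 Å for N5-C3 is 0.24 Å longer than the calculated value. Further on stands an N5-C3 distance of 1.45 Å at the product end of the path.

Next, look at the electrons. The charges are IAO charges and the bond orders are of Wiberg's kind, in the IAO basis, at B3LYP-D3(BJ)/def2-SVP. The calculation finds O6-C7 with a bond order of 0.35 at the transition state and N5-C3 with a bond order of 0.32. Around the rest of the ring you see C9-O6 with a bond order of 1.41 and N5-C9 with a bond order of 1.52. The allyl part has C7-C4 with a bond order of 1.38 and C4-C3 with a bond order of 1.43.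

How far have the two main bonds come? O6-C7 has covered 62% of the way to its product bond order, and N5-C3 has covered 32% of the way to its product bond order. On average the two forming and breaking bonds stand at 47% of their change in bond order. The blind forecast that the transition state would be central holds: this is a central transition state. O6-C7 is further along than N5-C3 at the transition state, and the path runs in one stage.

That leaves the energies, so how high is the climb? From here on, unless the sentence names something else, read every energy as free energy (low modes after Grimme, 1 M) at ωB97M-V/def2-TZVP on geometries from B3LYP-D3(BJ)/def2-SVP in the gas phase and every barrier as measured from the minimum at the reactant end of the path. The step as a whole comes with a reaction energy of -17.8 kcal/mol at ωB97M-V/def2-TZVP//B3LYP-D3(BJ)/def2-SVP in the gas phase, in free energy (low modes after Grimme, 1 M), between the minima at the two ends of the path. The climb to the saddle point comes out as a barrier of 38.5 kcal/mol at ωB97M-V/def2-TZVP//B3LYP-D3(BJ)/def2-SVP in the gas phase, in free energy (low modes after Grimme, 1 M), above the minimum at the reactant end of the path. The blind forecast of 24.0 kcal/mol for the barrier in free energy (low modes after Grimme, 1 M) above the minimum at the reactant end of the path at ωB97M-V/def2-TZVP//B3LYP-D3(BJ)/def2-SVP in the gas phase lies 14.5 kcal/mol under the calculated value.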